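`CCOC(=O)[C:2]([O:6][CH2:4][CH:9]=[CH2:5])=[CH2:8]>>CCOC(=O)[C:2](=[O:6])[CH2:8][CH2:5][CH:9]=[CH2:4]`

`CC[C:2]([O:6][CH2:4][CH:9]=[CH2:5])=[CH2:8]>>CC[C:2](=[O:6])[CH2:8][CH2:5][CH:9]=[CH2:4]`

As drawn, from left to right, either reaction is a Claisen-type [3,3]-sigmatropic rearrangement of an allyl vinyl or allyl aryl ether, sulfide or amine.

The two reactants differ in one group on C2: an ethoxycarbonyl group in the ethoxycarbonyl member, an ethyl group in the ethyl member. Each reactant is an ether whose oxygen O6 joins C2 to the allyl carbon C4. C2 also carries the terminal methylene carbon C8 through a double bond, and C4 is linked through C9 to the terminal alkene carbon C5. The reacting atoms run in the chain C8, C2, O6, C4, C9, C5 in both members. The carbon-carbon bond C8-C5 forms between the two ends of this chain, and O6-C4 breaks at its middle. In the same step, C2-O6 rises to a double bond, C8-C2 drops to a single bond, C4-C9 rises to a double bond and C9-C5 drops to a single bond. The varied group stands on C2, an atom at neither end of C8-C5 or O6-C4 but bonded to both C8 and O6. The ethoxycarbonyl group is attached through its carbonyl carbon, the ethyl group through its methylene carbon. Each product is a ketone with C2 as its carbonyl carbon, bearing the varied group on one side and, on the other, the chain C8, C5, C9, C4, which ends in a terminal alkene.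

A barrier means, for both members, the height above the reactant at its lowest located minimum; each structure is the one optimised at B3LYP-D3(BJ)/def2-SVP, whatever the level of its energy; two barriers that lie 1.0 kcal/mol or less apart count as too close to call; every barrier below is an electronic energy in the gas phase. At M06-2X/def2-TZVP the barrier is 30.5 kcal/mol for the ethoxycarbonyl member and 33.2 kcal/mol for the ethyl member: the ethoxycarbonyl member has the lower one, by 2.7 kcal/mol. At ωB97M-V/def2-TZVP one finds a barrier of 29.7 kcal/mol for the ethoxycarbonyl member and of 32.5 kcal/mol for the ethyl member; between the two lies a gap of 2.8 kcal/mol, the ethoxycarbonyl member being the lower. Between M06-2X/def2-TZVP and ωB97M-V/def2-TZVP the two barriers move by -0.8 kcal/mol (the ethoxycarbonyl member) and -0.7 kcal/mol (the ethyl member); taken as the ethyl member's barrier less the ethoxycarbonyl member's, the gap is +2.7 kcal/mol at M06-2X/def2-TZVP and +2.8 kcal/mol at ωB97M-V/def2-TZVP, a move of 0.1 kcal/mol. Among 1,459 counted pairs that 1,490 reactions of the class form, 1.2 kcal/mol is the median size of a barrier's move and 0.2 kcal/mol that of a gap's; eight of ten gaps move by 0.4 kcal/mol or less; among the 820 pairs with a called gap at M06-2X/def2-TZVP the order is the same at ωB97M-V/def2-TZVP for 753, the other way round for none and too close to call for 67; this pair is among those counted. Turning to a further pair of the class, the gap at M06-2X/def2-TZVP stands for the gap at ωB97M-V/def2-TZVP, give or take 0.4 kcal/mol in eight cases of ten; the barriers themselves move at least twice as far: 1.2 kcal/mol in the median against 0.2 kcal/mol; what is counted is how the change of level carries through a pair, not the error of either level. This pair's own move of the gap, 0.1 kcal/mol, lies within the 0.4 kcal/mol of eight in ten; the ethoxycarbonyl member has the lower barrier at M06-2X/def2-TZVP and at ωB97M-V/def2-TZVP alike: the order holds.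

How often such an estimate holds was counted on some computed cases of the class; for further cases it may hold less often.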